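A: Here is the step: `c1ccc2cc(oc2c1)C[C@@H](C[CH:4]N)C(O)=O.[CH:2](C(OC)=O)=[CH2:1]>>C(c1oc2ccccc2c1)[C@H](C(=O)O)C[C@@H:4]([CH2:1][CH:2]C(OC)=O)N`. C4 is drawn as a carbon radical and carries an amino group, one hydrogen and the carbon chain. C1 is a bare methylene end of the methyl acrylate, and its neighbour C2 carries the ester group.

B: Which bonds change?

A: C4-C1 forms and C1-C2 drops to a single bond. In the product the radical centre is C2.

A: As drawn, the step is an addition of a carbon radical to an alkene that carries an acceptor group.

B: What would one expect from these structures alone?

A: The forecaster reasoned that the amino lone pair would make the radical at C4 strongly nucleophilic. It expected a good polar match with the electron-poor methyl acrylate, and it expected the largest acceptor coefficient at C1.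

B: And the shape of the transition state?

A: The forecaster argued that a clearly exothermic step should have an early transition state with a long forming bond.

B: What about the height of the barrier?

A: The forecaster reasoned that the polar match alone would give a very small barrier. It assumed that losing some non-covalent attraction between the partners would raise that value.

B: Now the calculation. What does the saddle point look like?

A: The optimised transition state has a C4-C1 length of 2.26 Å in the transition structure, beside a C1-C2 separation of 1.36 Å at the saddle point. The forecast of 2.31 Å for C4-C1 ended up 0.05 Å too long.

B: How does C1-C2 compare on either side of it?

A: The calculation yields a C1-C2 distance of 1.32 Å at the start of the path, and next to it a C1-C2 distance of 1.48 Å at the path's product end. The new bond appears with C4-C1 measuring 1.56 Å at the path's end.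

B: And the energy of the climb?

A: The zero is the two partners' complex, in gas-phase electronic energy. The neural network potential OrbMol v2 yielded both geometries and energies. For this step the calculation arrives at a barrier that comes to 5.0 kcal/mol. The blind guess of 7.0 kcal/mol for the barrier was 2.0 kcal/mol too high. The barrier is counted from one conformer and arrangement of the partners, and a lower one may exist.

B: What is the energy balance of the whole step?

A: The step comes with a reaction energy that comes to -16.3 kcal/mol from one end of the path to the other. The potential was fitted to ωB97M-V/def2-TZVPD.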